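The ring in which the bonds change has five atoms, and it can be read off the labelled reaction of the chloro member, `Cl[C:5]#[N+:1][O-:7].N#CC[N:4]=[CH2:2]>>N#CC[N:4]1[C:5](Cl)=[N:1][O:7][CH2:2]1`. C5, N1 and O7 belong to one molecule, `[O-][N+]#CCl` in the chloro member and `C#[N+][O-]` in the hydrogen member. N4 and C2 belong to the other, `C=NCC#N`, the same molecule in both reactions.

What must happen in this ring? Two bonds form: C5-N4 joins the carbon of one molecule to the nitrogen of the other, and O7-C2 joins the oxygen to the methylene end. The drawn double bond N4-C2 drops to a single bond, and the drawn triple bond C5-N1 drops to a double bond.

What differs between the two reactions? One group: the one on C5, a chlorine atom in the chloro member and a hydrogen atom in the hydrogen member. C5 is itself a reacting atom, one that gains a bond. The cyanomethyl group on N4 stays the same. Three things are open. How high is the barrier in each member? What does each transition state look like around C5? Where does each step end?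

The barrier comes first. The level is ωB97M-V/def2-TZVP//B3LYP-D3(BJ)/def2-SVP in the gas phase and the energies are given in electronic energy, unless something else is named; a barrier is counted from the separated molecules. For this one change of group, going from the hydrogen member to the chloro member lowers the barrier in electronic energy above the separated molecules at ωB97M-V/def2-TZVP//B3LYP-D3(BJ)/def2-SVP in the gas phase by 2.4 kcal/mol, from 12.2 kcal/mol to 9.8 kcal/mol.

Now the transition states. For what comes next, the bond orders are of Wiberg's kind, in the IAO basis and the charges are IAO charges, at B3LYP-D3(BJ)/def2-SVP. As for their position on the path, the transition state is early in both members. The group stands on C5. The next bond to ask about is C5-N4. In the optimised structures, C5-N4 at the transition state of the chloro member, 2.10 Å, is longer than that bond at the transition state of the hydrogen member, 2.04 Å.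

What of the other new bond, O7-C2, and the atoms around it? In the calculation, the two members are about the same in the O7-C2 distance, the charge on O7, the charge on N4 and the charge on C2, all at the transition state.

Which charge sits on the atom that carries the group? Here the charge on C5 at the transition state of the hydrogen member, -0.09 e, is more negative than that at the transition state of the chloro member, -0.03 e.

Where does each step end? Both products carry the group on C5 of the new ring. Computed for the whole step, the reaction energy in electronic energy between the separate, relaxed molecules of the two sides at ωB97M-V/def2-TZVP//B3LYP-D3(BJ)/def2-SVP in the gas phase for the hydrogen member, -44.1 kcal/mol, is higher than that for the chloro member, -52.6 kcal/mol.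

A second pair of barriers comes from the method of the geometries: the barrier in electronic energy above the separated molecules at B3LYP-D3(BJ)/def2-SVP in the gas phase for the hydrogen member, 8.4 kcal/mol, is higher than that for the chloro member, 4.8 kcal/mol.

And the C5-N4 distance at the transition state, does it go along with the barrier in this pair?

In this pair the lower barrier in electronic energy above the separated molecules at ωB97M-V/def2-TZVP//B3LYP-D3(BJ)/def2-SVP in the gas phase goes with the longer C5-N4 distance at the transition state.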